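Question: how high is the barrier for closing `C[C:8](=[N:3]\N)/[C:6](N)=[CH:5]/N` to the four-membered ring `CC1=C(N)C(N)N1N`, how long is the new bond at the transition state, and where on the path does that transition state lie?

The forecaster could see the two structures, the atom labels and the bonds that change; it could see no energy, no length and no bond order. The structures themselves say this. In the open chain, N3 is doubly bonded to C8, C8 is singly bonded to C6, and C6 is doubly bonded to C5. N3 carries an amino group, C8 a methyl group, and C6 and C5 one amino group each. In the product, C5-N3 forms and closes a ring of four atoms made of N3, C8, C6 and C5. C6-C5 drops to a single bond. C6-C8 rises to a double bond. C8-N3 drops to a single bond. Nothing breaks.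

The forecaster reasoned that the two ends of the conjugated chain would join in a single event while the double bonds shift. It expected the small ring to be costly and the lost conjugation to make the closure unfavourable. The barrier should then be large, in the forecaster's view. The forecaster thought that the amino groups on C6 and C5 would polarize the chain and take something off the barrier. From the costly product it expected a late transition state, and the new bond should already be rather short there.

Now the calculation. On the course of the path, along the path the bonds change in one stage. For the quantities that describe bonding, the charges are IAO charges and the bond orders are of Wiberg's kind, in the IAO basis, at B3LYP-D3(BJ)/def2-SVP. The saddle point shows C5-N3 at 1.98 Å at the transition state, and the path ends with C5-N3 at 1.52 Å at the product end of the path. The calculation gives C5-N3 with a bond order of 0.50 at the transition state, and C5-N3 has covered 52% of the way to its product bond order. Around the ring it gives C6-C5 with a bond order of 1.13, C6-C8 with a bond order of 1.51 and C8-N3 with a bond order of 1.25. On polarization, the calculation gives a charge of -0.02 e on C5 at the reactant end of the path and a charge of -0.22 e on N3. At the saddle point it gives a charge of 0.05 e on C5 at the transition state and a charge of -0.24 e on N3.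

For the energies, energies are given in electronic energy at ωB97M-V/def2-TZVP//B3LYP-D3(BJ)/def2-SVP in the gas phase, unless something else is named, and a barrier is counted from the minimum at the reactant end of the path. The calculation gives a 34.4 kcal/mol barrier in electronic energy above the minimum at the reactant end of the path at ωB97M-V/def2-TZVP//B3LYP-D3(BJ)/def2-SVP in the gas phase. For the ring closure as a whole it gives a reaction energy of 17.4 kcal/mol in electronic energy between the minima at the two ends of the path at ωB97M-V/def2-TZVP//B3LYP-D3(BJ)/def2-SVP in the gas phase.

The verdicts go item by item. On the energy of the climb: the blind forecast of 40.0 kcal/mol for the barrier in electronic energy above the minimum at the reactant end of the path at ωB97M-V/def2-TZVP//B3LYP-D3(BJ)/def2-SVP in the gas phase came out 5.6 kcal/mol too high. On the new bond: the blind forecast of 2.00 Å for C5-N3 at the transition state came out 0.02 Å too long, which counts as a hit. On the place along the path: the blind forecast that the transition state would be late does not hold: the transition state is central.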